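`C[S@@:7](=O)[O:1][CH2:3][C:5](C(F)(F)F)=[CH2:9]`

Look at the ring of five reacting atoms at the saddle point of this step: S7, O1, C3, C5 and C9. Which structures does that ring connect? Here is the reaction as drawn: `C[S@@:7](=O)[O:1][CH2:3][C:5](C(F)(F)F)=[CH2:9]>>C[S@:7](=O)([CH2:9][C:5](C(F)(F)F)=[CH2:3])=[O:1]`.

In the reactant, S7 carries a methyl group and a doubly bonded oxygen, and it is tied through O1 to C3. C3 is attached to C5, which bears the trifluoromethyl group and a double bond to C9. What has to change? C9-S7 forms and C3-O1 breaks. O1-S7 rises to a double bond, C5-C3 rises to a double bond, and C9-C5 drops to a single bond. As drawn, from left to right, this step is a [2,3] rearrangement of an allyl sulfinate to an allyl sulfone.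

Now you need to know how these structures were obtained. The saddle point and the minima on both sides were optimised at B3LYP-D3(BJ)/def2-SVP, and every other level here is a single point on those structures. That leaves two open questions. How high is the barrier at each level? And what reaction energy does each level give?

A word on counting: barriers are counted from the reactant at its lowest located minimum; unless something else is named they are given in electronic energy, in the gas phase, at B3LYP-D3(BJ)/def2-SVP.

What does the geometry's own level give? You get a barrier of 34.6 kcal/mol in electronic energy above the reactant at its lowest located minimum at B3LYP-D3(BJ)/def2-SVP in the gas phase. Now take the single points, one level after another. The first one yields a barrier of 32.9 kcal/mol in electronic energy above the reactant at its lowest located minimum at B3LYP/6-31G(d)//B3LYP-D3(BJ)/def2-SVP in the gas phase. The next one returns a barrier of 35.3 kcal/mol in electronic energy above the reactant at its lowest located minimum at B3LYP/def2-SVP//B3LYP-D3(BJ)/def2-SVP in the gas phase. Then comes a barrier of 32.2 kcal/mol in electronic energy above the reactant at its lowest located minimum at B3LYP-D3(BJ)/6-31G(d)//B3LYP-D3(BJ)/def2-SVP in the gas phase. The calculation continues with a barrier of 27.2 kcal/mol in electronic energy above the reactant at its lowest located minimum at B3LYP-D3(BJ)/def2-TZVP//B3LYP-D3(BJ)/def2-SVP in the gas phase. The last single point yields a barrier of 27.8 kcal/mol in electronic energy above the reactant at its lowest located minimum at PBE0-D3(BJ)/def2-TZVP//B3LYP-D3(BJ)/def2-SVP in the gas phase.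

Now the two ends of the path. What separates the product from the reactant? The geometry's own level has a 3.0 kcal/mol reaction energy in electronic energy between the separate, relaxed molecules of the two sides at B3LYP-D3(BJ)/def2-SVP in the gas phase. In the same order as before, you find a -0.2 kcal/mol reaction energy in electronic energy between the separate, relaxed molecules of the two sides at B3LYP/6-31G(d)//B3LYP-D3(BJ)/def2-SVP in the gas phase. Next stands a 4.0 kcal/mol reaction energy in electronic energy between the separate, relaxed molecules of the two sides at B3LYP/def2-SVP//B3LYP-D3(BJ)/def2-SVP in the gas phase. The third single point has a -1.1 kcal/mol reaction energy in electronic energy between the separate, relaxed molecules of the two sides at B3LYP-D3(BJ)/6-31G(d)//B3LYP-D3(BJ)/def2-SVP in the gas phase. After that comes a -12.1 kcal/mol reaction energy in electronic energy between the separate, relaxed molecules of the two sides at B3LYP-D3(BJ)/def2-TZVP//B3LYP-D3(BJ)/def2-SVP in the gas phase. The series closes with a -15.8 kcal/mol reaction energy in electronic energy between the separate, relaxed molecules of the two sides at PBE0-D3(BJ)/def2-TZVP//B3LYP-D3(BJ)/def2-SVP in the gas phase.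

Back to the barrier: how far does each single point stand from the geometry's own level? Going from B3LYP-D3(BJ)/def2-SVP to B3LYP/6-31G(d)//B3LYP-D3(BJ)/def2-SVP, in electronic energy in the gas phase, lowers the barrier, counted from the reactant at its lowest located minimum, by 1.7 kcal/mol. Next, going from B3LYP-D3(BJ)/def2-SVP to B3LYP/def2-SVP//B3LYP-D3(BJ)/def2-SVP, in electronic energy in the gas phase, moves the barrier, counted from the reactant at its lowest located minimum, by 0.7 kcal/mol, which counts as about the same. Then, going from B3LYP-D3(BJ)/def2-SVP to B3LYP-D3(BJ)/6-31G(d)//B3LYP-D3(BJ)/def2-SVP, in electronic energy in the gas phase, lowers the barrier, counted from the reactant at its lowest located minimum, by 2.4 kcal/mol. Going from B3LYP-D3(BJ)/def2-SVP to B3LYP-D3(BJ)/def2-TZVP//B3LYP-D3(BJ)/def2-SVP, in electronic energy in the gas phase, lowers the barrier, counted from the reactant at its lowest located minimum, by 7.4 kcal/mol. Finally, going from B3LYP-D3(BJ)/def2-SVP to PBE0-D3(BJ)/def2-TZVP//B3LYP-D3(BJ)/def2-SVP, in electronic energy in the gas phase, lowers the barrier, counted from the reactant at its lowest located minimum, by 6.8 kcal/mol.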